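`Clc1cccc([C@H:7]2[CH:4]=[CH:5][CH2:8]2)c1>>Clc1cccc(/[CH:7]=[CH:4]/[CH:5]=[CH2:8])c1`

`c1ccc(C[C@H:7]2[CH:4]=[CH:5][CH2:8]2)cc1>>c1ccc(C/[CH:7]=[CH:4]/[CH:5]=[CH2:8])cc1`

One class holds both reactions shown: taken from left to right as drawn, either one is an electrocyclic ring opening of a cyclobutene.

Same in both reactions: the four labelled carbons C7, C4, C5 and C8, and what happens to their bonds. On the left-hand side of each reaction they make up a four-membered ring, with C4 and C5 joined by a double bond, C8 a methylene carbon, and C7 a ring carbon carrying one hydrogen and the group. On the right-hand side of each stands an open chain in the order C7, C4, C5, C8, with C8 as its methylene end. C7-C8 breaks. C7-C4 rises to a double bond, C5-C8 rises to a double bond, and C4-C5 drops to a single bond. The one thing changed from member to member is the group on C7, and it stays on that atom on both sides of the arrow, so it sits right on an atom whose bonds change. In the 3-chlorophenyl member, a benzene ring is bonded to C7 directly through one ring carbon, with the chlorine meta to that carbon. In the benzyl member, a methylene carbon is bonded to C7 and carries an unsubstituted phenyl ring, which stands one atom away from C7.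

One definition serves both members: right-hand side less left-hand side, taken between the reactant and the product, each at its lowest located minimum; only the medium changes; the reaction energies stay electronic and at B3LYP-D3(BJ)/def2-SVP; a difference of 1.0 kcal/mol or less is too close to call; above that, the lower reaction energy is the more negative or less positive one; reactants and products keep their gas-phase structures, and the solvent model is applied to these in a single-point calculation.

For the reaction energy in the gas phase the calculation returns -16.7 kcal/mol for the 3-chlorophenyl member and -12.9 kcal/mol for the benzyl member: the 3-chlorophenyl member is lower in reaction energy by 3.8 kcal/mol.

Taken in a conductor-like polarizable continuum model of acetonitrile, the reaction energy is -17.7 kcal/mol in the 3-chlorophenyl member's case and -13.7 kcal/mol in the benzyl member's, so that the 3-chlorophenyl member lies 4.0 kcal/mol lower.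

The benzyl member's reaction energy less the 3-chlorophenyl member's equals the energy of an exchange on paper, in which the benzyl member's reaction runs forwards and the 3-chlorophenyl member's backwards.

Putting the conductor-like model of acetonitrile in place of the gas phase shifts the 3-chlorophenyl member's reaction energy by -1.0 kcal/mol and the benzyl member's by -0.8 kcal/mol: the difference goes from +3.8 kcal/mol to +4.0 kcal/mol, a change of 0.2 kcal/mol.

The count for this class covers 177 pairs built from 120 reactions: a pair's difference changes by a median of 0.3 kcal/mol, against 0.6 kcal/mol for a reaction energy alone, both as sizes; in eight pairs out of ten the change is 0.7 kcal/mol or less; for the 114 pairs that can be ranked in the gas phase, the ranking in the conductor-like model of acetonitrile is the same in 107, reversed in none and too close to call in 7; that count includes this pair.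

On a further pair from this class, the difference in the gas phase serves as the estimate in the conductor-like model of acetonitrile, to within 0.7 kcal/mol eight times out of ten; in 107 of the 114 ranked pairs the lower member stays the same; single reaction energies are shifted at least twice as much, 0.6 kcal/mol against 0.3 kcal/mol in the median; the 0.7 kcal/mol reflects how the differences scatter, not how accurate the continuum model is.

The rule, applied to this pair, misses by 0.2 kcal/mol, within the 0.7 kcal/mol allowed; and the 3-chlorophenyl member keeps the lower reaction energy from the gas phase to the conductor-like model of acetonitrile.

How often such an estimate holds was counted on some computed cases of the class; for further cases it may hold less often.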